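The two reactants are `C=C[C:5]#[N:8]` and `C[O:9][C:6](C)=[CH2:1]`. In the first, the cyano carbon C5 carries a vinyl group and is triply bonded to N8. In the second, C6 bears a methyl group and the methoxy oxygen O9, and it is doubly bonded to the terminal methylene carbon C1, which carries H1. The products are `C=C/[C:5](=[N:8]/[H])[O:9]C` and `C[C:6]#[CH:1]`. Setting the two sides next to each other, H1-N8 forms and O9-C5 forms, while C1-H1 breaks and C6-O9 breaks. C6-C1 rises to a triple bond, and C5-N8 drops to a double bond. The reacting atoms C1, H1, N8, C5, O9 and C6 close a ring of six at the transition state.

The forecaster reasoned that two strong bonds at vinylic carbons must be given up, and that the alkene should straighten while the nitrile should bend. It reasoned that the nitrogen would be a weak base and the vinylic hydrogen hardly acidic, so the barrier was expected to lie above that of ordinary pericyclic steps. The forecaster argued that the methyl group on C6 could support positive charge there, and that the electrophilic cyano carbon would take up the departing oxygen. The forecaster thought that the nitrogen would become basic enough to take the hydrogen only once the oxygen had bonded to C5. It therefore expected the carbon-oxygen cleavage to be further along than the hydrogen transfer at the saddle point, with C6-O9 strongly stretched and C1-H1 expected to be moderately stretched.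

The saddle point and the energies are the RGD1 data set's: electronic energies at B3LYP-D3/TZVP in the gas phase, each side as the set optimised it, each molecule on its own. The set assigned the saddle point to this reaction with a trained classifier and reports no path followed from it at a DFT level. Bond orders (Wiberg, IAO basis) and IAO charges are ours, at B3LYP-D3(BJ)/def2-SVP on the set's geometries.

The optimised saddle point has H1-N8 at 1.15 Å and O9-C5 at 1.65 Å and C1-H1 at 1.60 Å and C6-O9 at 1.70 Å at the transition state. For the bond to hydrogen that breaks, the forecast of 1.30 Å for C1-H1 was 0.30 Å too short. The forecast of 2.00 Å for C6-O9 was 0.30 Å too long. How far has each bond come in terms of bond order? On the hydrogen's two bonds: C1-H1 has made 69% of its change in bond order, and H1-N8 has made 64% of its change in bond order. The calculation's reading of this pair is that C1-H1 and H1-N8 are about equally far along at the transition state. At the oxygen, O9-C5 has made 58% of its change in bond order at the transition state, and C6-O9 has made 45% of its change in bond order. Across the ring, H1-N8 is further along than C6-O9 at the transition state. As to the two breaking bonds, the blind forecast that C6-O9 would be further along than C1-H1 at the transition state has the numbers leaning against it: they put C1-H1 ahead, though not by enough on every measure for a firm call. Over all four, the four forming and breaking bonds have made 59% of their change in bond order on average at the transition state, and the transition state is central.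

How high does the saddle point stand? The calculation gives a barrier above the separate reactants that comes to 78.8 kcal/mol. Concerning this height, the blind forecast of 70.0 kcal/mol for the barrier was 8.8 kcal/mol too low. The two sides differ by a reaction energy that comes to 19.2 kcal/mol. The way back has a 59.6 kcal/mol reverse barrier above the separate products.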